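The forecaster in this case saw the structures, the bonds that change, and the level and medium of the calculation, but it saw no number from that calculation. The step as drawn is `C[C:6](=[CH2:4])[C:1](Cl)=[CH2:5].FC[CH:9]=[O:3]>>C[C:6]1=[C:1](Cl)[CH2:5][C@H:9](CF)[O:3][CH2:4]1`. As drawn, from left to right, this step is a hetero-Diels-Alder reaction of a diene with a heterodienophile. Partner A is `[CH2:4]=[C:6](C)[C:1](=[CH2:5])Cl`, which bears C1, C4, C5 and C6, and partner B is `[O:3]=[CH:9]CF`, which bears O3 and C9. In partner A, C1 bears the chlorine and C6 the methyl group, with C5 and C4 as the methylene ends. In partner B, the carbonyl carbon C9 bears the fluoromethyl group. Two bonds form, C5-C9 and C4-O3, and the drawn product is a six-membered ring with C1-C6 as its double bond.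

The forecaster reasoned that electrons would flow from partner A toward C9. It thought C9 the electrophilic centre, and it argued that the inductive pull of the fluoromethyl group would strengthen that character. O3 was thought to be the more electron-rich end of the carbonyl, and the forecaster expected it to bond late. The forecaster expected C5-C9 to be considerably more advanced than C4-O3 at the transition state, and it expected the shorter distance for C5-C9. The chlorine on C1 was thought to lower the nucleophilicity of C5 slightly, and the forecaster expected the methyl on C6 to raise that of C4. Both effects were expected to push the barrier up a bit. The forecaster reasoned that the uncatalysed step would carry an electronic barrier, and it expected the entropy cost of bringing two molecules together to come on top. The forecaster inferred its figure for the free energy barrier from these costs. The forecaster judged that both bonds would still be long and their bond orders moderate at the transition state. It concluded that the transition state would be central.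

The calculation locates an exo transition state, in which the reacting atoms form a ring of six. The new carbon-carbon bond appears there with C5-C9 at 2.01 Å at the transition state, against C5-C9 at 1.53 Å at the product end of the path. The blind forecast of 2.05 Å for C5-C9 at the transition state was 0.04 Å too long, which counts as a hit. The optimised structure has C4-O3 at 2.12 Å, against C4-O3 at 1.41 Å at the product end of the path. On the carbon-oxygen side, the blind forecast of 2.25 Å for C4-O3 at the transition state was 0.13 Å too long, which counts as a hit.

Distances alone leave open how far each bond has come, so the account turns to electronic structure. Here charges are IAO charges and bond orders are Wiberg bond orders in the IAO basis, at B3LYP-D3(BJ)/def2-SVP. The two new bonds appear as C5-C9 with a bond order of 0.47 at the transition state and C4-O3 with a bond order of 0.30. The ring bonds already present in partner A appear as C1-C6 with a bond order of 1.32 and C5-C1 with a bond order of 1.40, with C6-C4 with a bond order of 1.50 beside them. The carbonyl bond of partner B stands as C9-O3 with a bond order of 1.45. C5-C9 stands at 48% of its change in bond order, and C4-O3 stands at 31% of its change in bond order. On average the two forming bonds stand at 39% of their change in bond order. As for the position on the path, the blind forecast that the transition state would be central does not hold: the transition state is early.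

Energy is the remaining question. What follows is free energy (harmonic, 1 M) at ωB97M-V/def2-TZVP on geometries from B3LYP-D3(BJ)/def2-SVP in the gas phase, with each barrier counted from the separated molecules, wherever nothing else is named. The overall step comes out with a -15.2 kcal/mol reaction energy between the separate, relaxed molecules of the two sides, in free energy (harmonic, 1 M) at ωB97M-V/def2-TZVP//B3LYP-D3(BJ)/def2-SVP in the gas phase. The cost of reaching the transition state can be divided between the partners and their contact: the 23.4 kcal/mol of electronic energy to distort partner A, the 14.2 kcal/mol of electronic energy to distort partner B and the electronic interaction energy of -21.4 kcal/mol between them add up to the barrier of 16.2 kcal/mol in electronic energy above the separated molecules at B3LYP-D3(BJ)/def2-SVP in the gas phase. For the full climb, the calculation gives a 35.9 kcal/mol barrier above the separated molecules, in free energy (harmonic, 1 M) at ωB97M-V/def2-TZVP//B3LYP-D3(BJ)/def2-SVP in the gas phase. The blind forecast of 30.0 kcal/mol for the barrier in free energy (harmonic, 1 M) above the separated molecules at ωB97M-V/def2-TZVP//B3LYP-D3(BJ)/def2-SVP in the gas phase was 5.9 kcal/mol too low.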